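`FC(F)(F)/[CH:5]=[CH:8]/[CH:4]=[CH2:2].Clc1ccccc1[CH:9]=[O:7]`

One group changes: on C9, the 2-chlorophenyl group of one reaction becomes the difluoromethyl group of the other. Nothing else differs. I write the first reaction out: `FC(F)(F)/[CH:5]=[CH:8]/[CH:4]=[CH2:2].Clc1ccccc1[CH:9]=[O:7]>>FC(F)(F)[C@@H:5]1[CH:8]=[CH:4][CH2:2][O:7][C@H:9]1c1ccccc1Cl`. And the second: `FC(F)(F)/[CH:5]=[CH:8]/[CH:4]=[CH2:2].FC(F)[CH:9]=[O:7]>>FC(F)[C@@H:9]1[C@@H:5](C(F)(F)F)[CH:8]=[CH:4][CH2:2][O:7]1`. The partner in each is the diene `[CH2:2]=[CH:4]/[CH:8]=[CH:5]/C(F)(F)F`, with the trifluoromethyl group on C5 and a methylene end at C2. The aldehydes are `O=Cc1ccccc1Cl` and `O=CC(F)F`.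

I read the bonds off the drawing. C5-C9 forms. C2-O7 forms. C9-O7 drops to a single bond. C8-C4 rises to a double bond. C5-C8 and C4-C2 drop to single bonds. Six atoms end up in the new ring: C5, C8, C4, C2, O7 and C9. I place the change now. The varied group stands directly on C9, an atom that gains a bond. In the product it sits on the ring carbon beside C5, and C5 carries the trifluoromethyl group.

That gives me my questions. What does the swap do to the barrier? How do the two new bonds stand at the transition state? What charge does C9 carry there? Where does each reaction end?

I settle the footing for the energies. Here the level is ωB97M-V/def2-TZVP//B3LYP-D3(BJ)/def2-SVP in the gas phase, energies are told in electronic energy and a barrier is measured from the separated molecules, save where something else is named. Each member's transition state is the exo one; the endo paths are not compared here. The barrier comes first. In the calculation, from the 2-chlorophenyl member to the difluoromethyl member the barrier in electronic energy above the separated molecules at ωB97M-V/def2-TZVP//B3LYP-D3(BJ)/def2-SVP in the gas phase goes down by 4.5 kcal/mol, from 27.5 kcal/mol to 23.0 kcal/mol.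

Now I go to the transition states. I fix my terms for bonds and charges. By bond order is meant the Wiberg bond order in the IAO basis, by charge the IAO charge, at B3LYP-D3(BJ)/def2-SVP. The group stands on C9. The bond I ask about is C5-C9, then C2-O7. I begin with the 2-chlorophenyl member. In the optimised structure, at the transition state of the 2-chlorophenyl member, C2-O7 and C5-C9 are about equally far along.

I set the two members side by side. As computed, the two members are about the same in the mean share of their change in bond order that the two forming bonds have made, the charge on C5, the charge on C2, the charge on O7 and the synchronicity, all at the transition state.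

Next comes the atom that carries the change. I look at C9 in each member. There, the charge on C9 at the transition state of the 2-chlorophenyl member, 0.17 e, is more positive than that at the transition state of the difluoromethyl member, 0.12 e.

I move on to the end of the step, the ring product. For the two products, the reaction energy in electronic energy between the separate, relaxed molecules of the two sides at ωB97M-V/def2-TZVP//B3LYP-D3(BJ)/def2-SVP in the gas phase for the difluoromethyl member, -32.2 kcal/mol, is lower than that for the 2-chlorophenyl member, -25.3 kcal/mol.

One thing remains, the barriers from the calculation that supplied the geometries. For those, the barrier in electronic energy above the separated molecules at B3LYP-D3(BJ)/def2-SVP in the gas phase for the 2-chlorophenyl member, 21.1 kcal/mol, is higher than that for the difluoromethyl member, 14.7 kcal/mol.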